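Two nitrogen atoms flank a single methine carbon in both structures of this step: `C[C:1](=O)[N:5](C)/[CH:8]=[N:7]/c1cccc([N+](=O)[O-])c1>>C[C:1](=O)[N:7](c1cccc([N+](=O)[O-])c1)/[CH:8]=[N:5]/C`. In the reactant, N5 carries a methyl group and an acetyl group, whose carbonyl carbon is C1, and its third single bond goes to C8. C8 bears one hydrogen and is doubly bonded to N7. N7 in turn carries a phenyl ring with a nitro group meta to the ring carbon attached to nitrogen. Read across to the product and the same frame returns with its roles exchanged. The acetyl group now stands on N7, which has three single bonds, to C1, to C8 and to the ring. N5 keeps its methyl group and now has the double bond to C8. The hydrogen on C8, the ring on N7, and the methyl group and oxygen of the acetyl group all stay on the atoms that carry them. Reactant and product are therefore isomers, and the step involves one molecule alone. The formal charges of the nitro group appear on both sides and stand on atoms outside the labelled set, so neither end of the step carries a net charge.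

What must happen can be read from the two drawings. The acetyl group passes from one nitrogen to the other, across the single atom C8, a shift spanning three atoms of the chain. One bond at C1 has to break and one has to form, and the double bond has to change sides of C8. The two nitrogens differ as drawn: the one that gives up the acetyl group bears a methyl group, and the one that takes it up bears the nitrophenyl ring. How high is the saddle point between these two isomers?

No structure was relaxed in a solvent: each number there rests on single points at the gas-phase geometries and is set against the gas phase; energies are electronic, at B3LYP-D3(BJ)/def2-SVP, the barrier counted from the minimum at the reactant end of the path; 0.5 kcal/mol or less counts as about the same. The calculation finds a barrier of 36.2 kcal/mol in the gas phase. The conductor-like model lowers the barrier by 1.4 kcal/mol in acetonitrile and lowers it by 0.8 kcal/mol in toluene. SMD lowers the barrier by 1.6 kcal/mol in acetonitrile and lowers it by 1.2 kcal/mol in toluene. The conductor-like model and SMD lie within 0.5 kcal/mol of each other in the barrier, for each solvent. Charges are IAO charges. The labelled atoms are C1, the carbonyl carbon of the acetyl group, N5, the nitrogen bearing the methyl group, C8, the methine carbon, and N7, the nitrogen bearing the nitrophenyl ring; C1-N7 forms, C1-N5 breaks, N5-C8 rises to a double bond and C8-N7 drops to a single bond. The labelled atoms bear about as much charge, whatever its sign, at the transition state as at the reactant end of the path. In every 100 steps computed alike whose labelled atoms bear about as much charge, signs aside, at the transition state, acetonitrile in the conductor-like model lowers the barrier in 46, raises it in 18 and leaves it about the same in 36: this step belongs to the 46 with the lower barrier; in SMD acetonitrile lowers this step's barrier.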